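Student: How high is the barrier for this step, and does it have only one number?

Tutor: Start with the drawing: `Brc1ccc(-c2ccc([C:4]3=[CH:6][C:3](=[O:10])[C:1](=[O:9])[O:7]3)cc2)cc1>>Brc1ccc(-c2ccc([C:4]([CH:6]=[C:3]=[O:10])=[O:7])cc2)cc1.[C-:1]#[O+:9]`. On the left sits a five-membered ring. C4 carries the biaryl group, with bromine on its far ring, and C4 is joined to the ring oxygen O7 and to C6, which bears the only ring hydrogen. C1 and C3 are adjacent carbonyl carbons: C1 holds O9 and is bonded to O7, while C3 holds O10.

The step drawn here, read from left to right, is a loss of carbon monoxide from a furan-2,3-dione to an alpha-oxoketene.

Reading across the arrow, O7-C1 breaks and C1-C3 breaks, so C1 leaves with O9 as carbon monoxide. In the chain that stays, O7-C4 rises to a double bond, C6-C4 drops to a single bond and C3-C6 rises to a double bond.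

What height should one guess from the structures alone? One would expect two sigma bonds breaking at once to be costly. The forecaster reasoned that a concerted and allowed path would ease that cost. It thought that poor overlap of the two adjacent carbonyls would already weaken C1-C3, but it was mistaken to blame the overlap, since the flat ring holds them coplanar with their p orbitals aligned.

And the energy of the whole step? The forecaster reasoned that the triple bond of carbon monoxide would not quite pay for the two broken sigma bonds and the lost ring carbonyl. It thought that a ketene would be less stable than its bond count would suggest. It concluded that the step would be uphill in electronic energy.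

Student: So what does the calculation say?

Tutor: What follows is electronic energy at ωB97M-V/def2-TZVP on geometries from B3LYP-D3(BJ)/def2-SVP in the gas phase wherever nothing else is named, with each barrier counted from the reactant at its lowest located minimum. The calculation finds a 28.1 kcal/mol barrier in electronic energy above the reactant at its lowest located minimum at ωB97M-V/def2-TZVP//B3LYP-D3(BJ)/def2-SVP in the gas phase. On the height of this climb, the blind forecast of 29.0 kcal/mol for the barrier in electronic energy above the reactant at its lowest located minimum at ωB97M-V/def2-TZVP//B3LYP-D3(BJ)/def2-SVP in the gas phase lies 0.9 kcal/mol over the calculated value and counts as a hit.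

Now to your second question. All the numbers that come next describe one saddle point, and each is a correct barrier of its own kind. With the zero-point term comes a 25.4 kcal/mol barrier in electronic energy with zero-point energy above the reactant at its lowest located minimum at ωB97M-V/def2-TZVP//B3LYP-D3(BJ)/def2-SVP in the gas phase. Enthalpy brings a 26.1 kcal/mol barrier in enthalpy above the reactant at its lowest located minimum at ωB97M-V/def2-TZVP//B3LYP-D3(BJ)/def2-SVP in the gas phase. Free energy comes next, with a 23.6 kcal/mol barrier in free energy (harmonic, 1 atm) above the reactant at its lowest located minimum at ωB97M-V/def2-TZVP//B3LYP-D3(BJ)/def2-SVP in the gas phase. Changing how the low modes are treated brings a 24.2 kcal/mol barrier in free energy (low modes after Grimme, 1 atm) above the reactant at its lowest located minimum at ωB97M-V/def2-TZVP//B3LYP-D3(BJ)/def2-SVP in the gas phase.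

For a dissolved species, the standard state of a free energy is the reference condition, a fixed concentration, to which that free energy is referred. On that standard state, the harmonic treatment gives a 23.6 kcal/mol barrier in free energy (harmonic, 1 M) above the reactant at its lowest located minimum at ωB97M-V/def2-TZVP//B3LYP-D3(BJ)/def2-SVP in the gas phase, and the low-mode treatment gives a 24.2 kcal/mol barrier in free energy (low modes after Grimme, 1 M) above the reactant at its lowest located minimum at ωB97M-V/def2-TZVP//B3LYP-D3(BJ)/def2-SVP in the gas phase.

Where does the step lead? The step has a 19.5 kcal/mol reaction energy in electronic energy between the minima at the two ends of the path at B3LYP-D3(BJ)/def2-SVP in the gas phase. It shows a 12.5 kcal/mol reaction energy in electronic energy between the minima at the two ends of the path at ωB97M-V/def2-TZVP//B3LYP-D3(BJ)/def2-SVP in the gas phase. It also shows a 14.3 kcal/mol reaction energy in electronic energy between the separate, relaxed molecules of the two sides at ωB97M-V/def2-TZVP//B3LYP-D3(BJ)/def2-SVP in the gas phase. The blind forecast of 8.0 kcal/mol for the reaction energy in electronic energy between the separate, relaxed molecules of the two sides at ωB97M-V/def2-TZVP//B3LYP-D3(BJ)/def2-SVP in the gas phase lies 6.3 kcal/mol under the calculated value.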